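`c1c[n:8]ccc1C1CCC1.[CH2:2]1[O:4][O:7]1`

The bonds that have to change are N8-O4, which forms, and O4-O7 and O4-C2, which break, in `c1c[n:8]ccc1C1CCC1.[CH2:2]1[O:4][O:7]1>>c1c[n+:8]([O-:4])ccc1C1CCC1.[CH2:2]=[O:7]`. As drawn, from left to right, this step is an oxidation of a pyridine at nitrogen to its N-oxide by a dioxirane.

The oxidant is a three-membered ring of one carbon and two oxygens. O4 leaves that ring for the ring nitrogen N8, and the remaining pair, C2 and O7, ends as `[CH2:2]=[O:7]`. O7-C2 rises to a double bond. The product carries a formal positive charge on N8 and a formal negative charge on O4. The cyclobutyl group opposite N8 stands outside the change.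

How high is the saddle point that carries O4 over to N8? For the opening figure, here the level is ωB97M-V/def2-TZVP//B3LYP-D3(BJ)/def2-SVP in the gas phase, energies are told in electronic energy and a barrier is measured from the separated molecules, save where something else is named. The calculation finds a 19.6 kcal/mol barrier at ωB97M-V/def2-TZVP//B3LYP-D3(BJ)/def2-SVP in the gas phase, in electronic energy, above the separated molecules.

Does that figure stay put when the kind of energy changes? The first correction brings a 19.6 kcal/mol barrier at ωB97M-V/def2-TZVP//B3LYP-D3(BJ)/def2-SVP in the gas phase, in electronic energy with zero-point energy, above the separated molecules. Then comes a 19.5 kcal/mol barrier at ωB97M-V/def2-TZVP//B3LYP-D3(BJ)/def2-SVP in the gas phase, in enthalpy, above the separated molecules.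

What does the free energy say? The free energy of activation is the difference in Gibbs free energy between the saddle point and the separated reactants, at a stated temperature and standard state. For this step the computed value is a 29.8 kcal/mol barrier at ωB97M-V/def2-TZVP//B3LYP-D3(BJ)/def2-SVP in the gas phase, in free energy (harmonic, 1 atm), above the separated molecules. With the other standard state the result is a 27.9 kcal/mol barrier at ωB97M-V/def2-TZVP//B3LYP-D3(BJ)/def2-SVP in the gas phase, in free energy (harmonic, 1 M), above the separated molecules. The treatment of low modes is a further choice, and it gives a 30.9 kcal/mol barrier at ωB97M-V/def2-TZVP//B3LYP-D3(BJ)/def2-SVP in the gas phase, in free energy (low modes after Grimme, 1 atm), above the separated molecules. Its counterpart in the other standard state is a 29.0 kcal/mol barrier at ωB97M-V/def2-TZVP//B3LYP-D3(BJ)/def2-SVP in the gas phase, in free energy (low modes after Grimme, 1 M), above the separated molecules.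

What becomes of the electronic barrier when the geometries are kept and the method changes? With the saddle point and the minima on both sides kept as optimised at B3LYP-D3(BJ)/def2-SVP, the barrier in electronic energy above the separated molecules in the gas phase comes to 9.1 kcal/mol at B3LYP-D3(BJ)/def2-SVP, 12.8 kcal/mol at PBE0-D3(BJ)/def2-SVP, 13.4 kcal/mol at PBE0-D3(BJ)/def2-TZVP, 14.9 kcal/mol at ωB97X-D/6-311+G(d,p) and 19.6 kcal/mol at ωB97M-V/def2-TZVP. Each of these can also be read against the level of the geometry itself. Read that way, set against B3LYP-D3(BJ)/def2-SVP, PBE0-D3(BJ)/def2-SVP//B3LYP-D3(BJ)/def2-SVP raises the barrier, counted from the separated molecules, by 3.7 kcal/mol; both barriers are in electronic energy in the gas phase. Likewise, set against B3LYP-D3(BJ)/def2-SVP, PBE0-D3(BJ)/def2-TZVP//B3LYP-D3(BJ)/def2-SVP raises the barrier, counted from the separated molecules, by 4.3 kcal/mol; both barriers are in electronic energy in the gas phase. For the third comparison, set against B3LYP-D3(BJ)/def2-SVP, ωB97X-D/6-311+G(d,p)//B3LYP-D3(BJ)/def2-SVP raises the barrier, counted from the separated molecules, by 5.8 kcal/mol; both barriers are in electronic energy in the gas phase.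

What does a continuum around the molecules do to the barrier? The calculation has four such treatments. In the first, the barrier, counted from the separated molecules, falls by 9.4 kcal/mol on the way from the gas phase into a conductor-like polarizable continuum model of acetonitrile, at B3LYP-D3(BJ)/def2-SVP, in electronic energy. In the second, the barrier, counted from the separated molecules, falls by 7.1 kcal/mol on the way from the gas phase into the SMD (solvation model based on density) continuum model of acetonitrile, at B3LYP-D3(BJ)/def2-SVP, in electronic energy. In the third, the barrier, counted from the separated molecules, falls by 4.8 kcal/mol on the way from the gas phase into a conductor-like polarizable continuum model of toluene, at B3LYP-D3(BJ)/def2-SVP, in electronic energy. In the fourth, the barrier, counted from the separated molecules, falls by 4.0 kcal/mol on the way from the gas phase into the SMD (solvation model based on density) continuum model of toluene, at B3LYP-D3(BJ)/def2-SVP, in electronic energy.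

Where does the step lead once O4 is bound to N8? The step has a -36.7 kcal/mol reaction energy at B3LYP-D3(BJ)/def2-SVP in the gas phase, in electronic energy, between the minima at the two ends of the path. The step shows a -30.0 kcal/mol reaction energy at ωB97M-V/def2-TZVP//B3LYP-D3(BJ)/def2-SVP in the gas phase, in electronic energy, between the minima at the two ends of the path.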